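Let us start with what has to be made and broken when `C[C:4](C)=[N+:5]=[N-:7]` meets `C1COC(C[C:3]#[CH:6])O1`. Two bonds form. C4, the carbon with the two methyl groups, needs a new partner, and N7, the terminal nitrogen, needs one too. The partners on offer are C3 and C6, the two carbons of the triple bond. Nothing breaks outright, yet C4-N5 drops to a single bond, and the triple bond between C3 and C6 ends up as a double bond. The two ends of that triple bond differ: C3 carries a methylene group that leads to a five-membered ring with two oxygen atoms, while C6 carries a hydrogen.

There are two ways to pair these atoms. In one, C4 bonds to C3 and N7 bonds to C6; we call this the substituted carbon at carbon path, drawn as `C[C:4](C)=[N+:5]=[N-:7].C1COC(C[C:3]#[CH:6])O1>>C[C:4]1(C)[N:5]=[N:7][CH:6]=[C:3]1CC1OCCO1`. In the other, C4 bonds to C6 and N7 bonds to C3; this is the substituted carbon at nitrogen path, drawn as `C[C:4](C)=[N+:5]=[N-:7].C1COC(C[C:3]#[CH:6])O1>>C[C:4]1(C)[N:5]=[N:7][C:3](CC2OCCO2)=[CH:6]1`. Either way C4, N5, N7, C3 and C6 close into a new five-membered ring. The products differ in where the side chain stands: next to C4 on the one path, next to N7 on the other.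

That leaves three questions on the board. How far have the new bonds come when each path reaches its transition state? How high is each barrier? And do the two transition states differ in any respect that we can put a number to?

We follow each path to its saddle point, where on both paths the reacting atoms form a ring of five atoms. We also need one convention for reading the bonds: by bond order is meant the Wiberg bond order in the IAO basis, at B3LYP-D3(BJ)/def2-SVP.

On the substituted carbon at carbon path, the new partners are C4 with C3 and N7 with C6. How far has each pair got at the transition state? C4-C3 has made 27% of its change in bond order at the transition state of the substituted carbon at carbon path, and N7-C6 has made 23% of its change in bond order. On average the two forming bonds stand at 25% of their change in bond order.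

Now we wipe that pairing and write the other one, C4 with C6 and N7 with C3. Here C4-C6 has made 28% of its change in bond order at the transition state of the substituted carbon at nitrogen path, and N7-C3 has made 20% of its change in bond order. On average the two forming bonds stand at 24% of their change in bond order.

With both saddle points in front of us, the next question is their height. The level is ωB97M-V/def2-TZVP//B3LYP-D3(BJ)/def2-SVP in the gas phase, the energies are given in electronic energy and a barrier is counted from the separated molecules, unless something else is named. Set side by side, the barrier in electronic energy above the separated molecules at ωB97M-V/def2-TZVP//B3LYP-D3(BJ)/def2-SVP in the gas phase on the substituted carbon at carbon path, 13.5 kcal/mol, and that on the substituted carbon at nitrogen path, 12.5 kcal/mol, are about the same. How far apart are the two, and can we name a path from that? The barrier in electronic energy above the separated molecules at ωB97M-V/def2-TZVP//B3LYP-D3(BJ)/def2-SVP in the gas phase of the substituted carbon at nitrogen path and that of the substituted carbon at carbon path lie 1.0 kcal/mol apart, which counts as about the same. The substituted carbon at nitrogen path and the substituted carbon at carbon path lie too close to name a winner.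

We turn from the heights to the two saddle points themselves, one question at a time. How far have the forming bonds come on average, path against path? The mean share of their change in bond order that the two forming bonds have made at the transition state of the substituted carbon at carbon path, 25%, and that at the transition state of the substituted carbon at nitrogen path, 24%, are about the same. How evenly do the two bonds of each pair move? The synchronicity at the transition state of the substituted carbon at carbon path, 0.93, is larger than that at the transition state of the substituted carbon at nitrogen path, 0.84. And where along its path does each saddle point stand? The transition state is early in both paths.

Then the other side of the fork, the two products. What energy separates them from the starting molecules? The reaction energy in electronic energy between the separate, relaxed molecules of the two sides at ωB97M-V/def2-TZVP//B3LYP-D3(BJ)/def2-SVP in the gas phase on the substituted carbon at carbon path, -60.5 kcal/mol, and that on the substituted carbon at nitrogen path, -61.0 kcal/mol, are about the same. Finally, for the geometries' own level, the barrier in electronic energy above the separated molecules at B3LYP-D3(BJ)/def2-SVP in the gas phase on the substituted carbon at carbon path, 10.8 kcal/mol, and that on the substituted carbon at nitrogen path, 10.0 kcal/mol, are about the same.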